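`N[C:8](O)=[O:11].C[C:1](C)=[NH:12]>>C[C:1]1(C)[O:11][C:8](N)(O)[NH:12]1` is the first reaction, and `C[C:5](=O)[O:9][CH:10](C)[NH2:7]>>C[CH:10]=[O:9].C[C:5](=O)[NH2:7]` is the second reaction. They share no molecule. I read each one off its drawing, the way I go through a scheme in a notebook, and then see where the calculation places it.

The first reaction takes in two molecules. One is carbamic acid, `N[C:8](O)=[O:11]`. Its carbonyl carbon C8 carries an amino group, a hydroxyl group and the doubly bonded oxygen O11. The other is the imine of acetone, `C[C:1](C)=[NH:12]`. Its carbon C1 carries two methyl groups and is doubly bonded to N12, and N12 bears one hydrogen. The two double bonds add across each other, carbon to heteroatom at either end. N12-C8 forms, and C1-O11 forms. C8-O11 drops to a single bond, and C1-N12 drops to a single bond. What comes out is one molecule, `C[C:1]1(C)[O:11][C:8](N)(O)[NH:12]1`, a ring of four atoms made of two carbons, one oxygen and one nitrogen. In it C8 has four single bonds: to the amino group, to the hydroxyl group, to O11 and to N12. C1 keeps its two methyl groups and sits between O11 and N12. The hydrogen on N12 stays on N12, and the amino and hydroxyl groups go through untouched. This is a ring closure from two open pieces, and every atom that went in is still there in the product. At the saddle point the reacting atoms C1, O11, C8 and N12 form a ring of four atoms.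

All barriers here stand at ωB97M-V/def2-TZVP on geometries from B3LYP-D3(BJ)/def2-SVP in the gas phase; the first reaction's barriers are counted from the separated molecules, the second's from the minimum at the reactant end of the path. Temperature 298.15 K; zero-point and thermal terms from a frequency calculation at B3LYP-D3(BJ)/def2-SVP. From electronic energy to free energy, the first reaction's barrier in kcal/mol reads 49.4 (electronic energy), 50.3 (zero-point energy added), 49.4 (enthalpy), 63.7 (free energy, harmonic, 1 atm), 61.9 (free energy, low modes after Grimme, 1 M).

The second reaction takes in one molecule, `C[C:5](=O)[O:9][CH:10](C)[NH2:7]`. It is an acetate ester. The ester oxygen O9 links the acyl carbon C5, which bears a methyl group and a carbonyl oxygen, to C10. C10 carries a methyl group, a hydrogen and the amino nitrogen N7. Nitrogen and ester oxygen thus sit on the same carbon. What happens is an acyl shift: the acetyl group leaves O9 and ends on N7, and the carbon between them lets go of the nitrogen. C5-N7 forms. C5-O9 breaks, and C10-N7 breaks. C10-O9 rises to a double bond. Two molecules come out. Acetaldehyde, `C[CH:10]=[O:9]`, holds C10 and O9 in a new carbonyl group. Acetamide, `C[C:5](=O)[NH2:7]`, holds C5 and N7, and N7 still has its two hydrogens. The carbonyl group on C5 is there at the start and at the end. At the saddle point the reacting atoms C5, O9, C10 and N7 form a ring of four atoms.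

For the second reaction, in kcal/mol: 48.9 in electronic energy, 47.3 with zero-point energy, 46.9 as an enthalpy, 48.1 as a free energy (harmonic, 1 atm), 48.0 as a free energy (low modes after Grimme, 1 M). Moving the standard state from 1 atm to 1 M lowers the free-energy barrier by 1.9 kcal/mol at 298.15 K (RT ln 24.46) where two molecules become one saddle point, as in the first reaction, and leaves it as it is where one species goes in, as in the second reaction. The low modes' treatment after Grimme moves the first reaction's barrier by +0.1 and the second's by -0.1 kcal/mol in the last step, apart from the standard state.

Side by side, the drawings have several things in common. Each reaction works through four atoms, two carbons, one oxygen and one nitrogen, and in each these four make a ring at the saddle point. In each a new carbon-nitrogen bond is made to a carbon that starts out doubly bonded to an oxygen. In each the hydrogens stay on the atoms that bore them. The drawings also part in many ways. The ring closure uses up two double bonds and leaves a ring behind. The acyl shift trades single bonds, creates a carbonyl group and ends with an aldehyde and an amide that go their separate ways. The groups around the reacting atoms differ too: an amino and a hydroxyl group on one carbon and two methyl groups on the other in the ring closure, a methyl group on each carbon in the acyl shift.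

Counting what goes in, the first reaction starts from two molecules, the second reaction from one; in neither is a hydrogen among the atoms whose bonds form or break. With the ring closure set beside the acyl shift, in electronic energy the two barriers lie within 1.0 kcal/mol of each other; in free energy (low modes after Grimme, 1 M) the first reaction's is the higher by 13.9 kcal/mol. Where two molecules meet in one case and one molecule rearranges in the other, going from enthalpy to free energy (harmonic, 1 atm) moves the first reaction's barrier by +14.3 and the second reaction's by +1.2 kcal/mol: the first reaction's step is the higher by 13.1 kcal/mol. Carbamic acid and the imine are two molecules at the start and one structure at the saddle point. The first reaction's step from enthalpy to free energy (harmonic, 1 atm), +14.3 kcal/mol, by its parts: +10.7 from translation, +5.9 from rotation, -2.3 kcal/mol from vibrations. The amino ester is one molecule at the start and still one structure at its saddle point. The second reaction's step from enthalpy to free energy (harmonic, 1 atm), +1.2 kcal/mol, by its parts: 0.0 from translation, +0.1 from rotation, +1.1 kcal/mol from vibrations. Between the pair that joins and the single ester, of the two steps from enthalpy to free energy, the motion of whole molecules (translation and rotation) gives +16.6 in the first reaction and +0.1 kcal/mol in the second reaction: in the first reaction the vibrations give back a part of what the lost motion costs. For the ring closure and the acyl shift, as in 100 of 100 pairs of this kind, the reaction from two molecules has the higher step from enthalpy to free energy. Where two molecules must meet, the saddle point has less freedom of motion than the separate molecules; the entropy lost, times the temperature, adds to the free-energy barrier. Back at the two reactions themselves, adding zero-point energy moves the second reaction's barrier by -1.6 and the first reaction's by +0.9 kcal/mol: the second reaction's step is the lower by 2.5 kcal/mol.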